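What barrier and what transition state belong to the step `[cH:6]1[cH:8][c:4]2OC[C@@H](C(=O)c2cc1C)C[C@@H]1C(=O)NC(=O)S1.F[C:1](F)F>>C1C2C(=O)[C@@H](C[C@@H]3C(=O)NC(S3)=O)CO[C:4]=2[C@H:8]([C:1](F)(F)F)[CH:6]C=1C`, in which the substrate meets the trifluoromethyl radical?

The forecaster reasoned that the three fluorines made the trifluoromethyl radical strongly electrophilic and highly reactive. It pictured C1 attacking the ring carbon C8 to form a new sigma bond. The forecaster assumed that additions of this radical to benzene rings would have small intrinsic barriers and early transition states. The forecaster judged that the ether oxygen on C4 would leave the ring electron-rich at C8. Polar charge transfer from the ring to the radical should help at the transition state. Spin placed on C4 should gain stabilisation from the oxygen lone pair. The aryl ketone should deactivate the ring only mildly, and the methyl group should add a small donation. The hydrogen on C8 should offer minimal hindrance. The forecaster expected the barrier to stay positive because some aromatic character would have to be disturbed before the new bond gained strength. It expected the forming C8-C1 bond to be long at such an early transition state.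

The step is an addition of a small carbon radical to a carbon of a six-membered aromatic ring.

The drawn structures settle what has to change. C8-C1 forms, and C6-C8 and C8-C4 drop to single bonds in the product. The six-membered ring of the substrate keeps its atoms, C8 gains the trifluoromethyl group as a new substituent, and the product is drawn with its radical centre on C6.

The source of both energies and geometries is the neural network potential OrbMol v2.

Barriers count from the separate molecules, as gas-phase electronic energy.

The first question is how high the step is. The calculation assigns it a barrier of 2.2 kcal/mol. The blind forecast of 3.0 kcal/mol for the barrier lay 0.8 kcal/mol too high. A single initial conformer lies behind the barrier.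

Across the whole step, the computed energies give a -25.1 kcal/mol reaction energy between the separated, relaxed molecules of the two sides.

Next come the bonds at C8, one picture at a time. The optimised ring has C8-C4 of length 1.39 Å in the path's first minimum and C6-C8 at 1.38 Å at the path's reactant end. The product structure has a C8-C4 distance of 1.50 Å at the product end of the path and C6-C8 at 1.50 Å at the product end of the path, and its new bond stands with C8-C1 measuring 1.54 Å at the end of the path. The saddle point carries a C8-C4 length of 1.42 Å in the transition state and C6-C8 at 1.40 Å at the saddle point. The new bond in that structure appears with C8-C1 of length 2.20 Å in the transition state. The forecast of 2.30 Å for C8-C1 turned out 0.10 Å too long. The potential was fitted to ωB97M-V with def2-TZVPD. The energy of the separated reactants was raised by four tenths of a kcal/mol, a shift fitted to DFT on steps of this kind.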